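Begin at the reactant end of the path, before any bond has started to change, with the two partners as drawn: `[CH2:2]=[S+:5][O-:6].C/[CH:9]=[CH:1]\c1cccc(C#N)c1>>C[C@H:9]1[CH2:2][S:5][O:6][C@H:1]1c1cccc(C#N)c1`. As drawn, from left to right, this step is a 1,3-dipolar cycloaddition of a sulfine (a thiocarbonyl oxide) to an alkene.

What is the sulfine here? It is `[CH2:2]=[S+:5][O-:6]`, a chain of three heavy atoms: C2, S5 and O6. C2 is a methylene end, with two hydrogens and no other substituent, and it is double-bonded to S5. S5 carries the formal positive charge. O6 is joined to S5 by a single bond and carries the formal negative charge.

What does the alkene bring to the reacting atoms? In `C/[CH:9]=[CH:1]\c1cccc(C#N)c1` the double bond joins C9 and C1. C9 bears a methyl group and one hydrogen. C1 bears one hydrogen and a benzene ring, and that ring has a cyano group at the position meta to C1. As drawn, the methyl group and the ring stand cis across the double bond.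

Which atoms meet? The two ends of the sulfine chain reach the two alkene carbons. C2-C9 forms, and it joins the methylene carbon to the carbon that bears the methyl group. O6-C1 forms, and it joins the oxygen to the carbon that bears the ring. Two new bonds form in the same step.

What becomes of the bonds already present? C2-S5 drops to a single bond. C9-C1 drops to a single bond. S5-O6 is drawn as a single bond at both ends of the path. The formal charges on S5 and O6 are gone in the drawn product.

What stands at the product end? The product is `C[C@H:9]1[CH2:2][S:5][O:6][C@H:1]1c1cccc(C#N)c1`, with a saturated five-membered ring that runs through C9, C2, S5, O6 and C1. C2 is now a ring methylene between C9 and S5, and O6 lies between S5 and C1. C9 keeps its methyl group and C1 keeps its cyanophenyl ring, and both carbons are drawn as stereocentres.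

What shape does the path pass through between these ends? The transition state is exo, and at the saddle point the reacting atoms form a ring of five atoms.

Energies are electronic, at B3LYP-D3(BJ)/def2-SVP in the gas phase, counted from the complex of the two partners; how far a bond has come means the share made of its change in Wiberg bond order between the path's two ends. This step's barrier is 19.2 kcal/mol and its reaction energy -34.9 kcal/mol. The saddle point in numbers: C2-C9 2.13 Å (bond order 0.42) and O6-C1 2.39 Å (bond order 0.23).

On the mean the two forming bonds have come 33% of their way at the saddle point; the 299 steps of its class computed alike show a median of 37%, eight of ten between 33% and 39%: this step lies at the lower edge of that span, within a point of its end. Of these steps the half with a reaction energy of -30.6 kcal/mol or under has its saddle points at a median of 36%, the other half at 38%: in this class the bonds have come less far at the saddle points of the more downhill steps; this step is of the more downhill half. Three classes, computed alike and ordered by their median reaction energies, each with that median and, behind it, the median of how far the bonds have come at its saddle points: a 1,3-dipolar cycloaddition of a nitrile sulfide to an alkene, 410 steps: -33.6 kcal/mol, 27%; this step's class, 299 steps: -30.6 kcal/mol, 37%; an azide-tetrazole ring closure, 382 steps: +0.9 kcal/mol, 36%. On a next step of this step's class allow for 4 points to either side of the class's median: eight of ten or more of its steps lie within that; less far the more downhill that next step is. A basis as small as def2-SVP describes oxidised sulfur poorly. With the geometries unchanged, a better level, ωB97M-V/def2-TZVP, gives this step a barrier of 27.7 kcal/mol and a reaction energy of -29.1 kcal/mol. At ωB97M-V/def2-TZVP the median reaction energy for this step's class would be about -27 kcal/mol in place of -30.6 kcal/mol. At ωB97M-V/def2-TZVP the median reaction energy for the 1,3-dipolar cycloaddition of a nitrile sulfide to an alkene would be about -44 kcal/mol in place of -33.6 kcal/mol. At ωB97M-V/def2-TZVP the median reaction energy for the azide-tetrazole ring closure would be about -5 kcal/mol in place of +0.9 kcal/mol, so over half of the steps counted for it are downhill, not uphill.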